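Notes to self on a ring closure. The forecaster had the structures, the two bonds that change, the level, the medium and the question in front of it. It had no number from the calculation. The step as drawn: `c1ccccc1C1(OC[C@H](C[N:8](CCC[CH2:1][Br:4])CC)O1)c1ccccc1>>CC[N+:8]1(C[C@H]2COC(O2)(c2ccccc2)c2ccccc2)CCC[CH2:1]1.[Br-:4]`. In the reactant, N8 carries an ethyl group, a methylene link to the ring with the two phenyl groups, and a four-carbon chain that ends at C1, with Br4 on C1. N8-C1 forms and C1-Br4 breaks. The product is a cation with a new five-membered ring around its nitrogen, beside a free bromide ion. The reaction is a cyclisation in which an amine expels bromide from its own chain.

The forecaster reasoned that a neutral molecule has to separate charge here with nothing around it. It thought that only the mutual attraction of the two centres and the polarisability of the molecule would stabilise them, and that this should push the barrier up. It argued that bromide as a good leaving group should bring the barrier down. The alkyl groups on nitrogen should help too, and so should the absence of any need to bring two molecules together. It expected the four-carbon tether to suit the closure well. On the transition state, the forecaster reasoned that separating charge would pay off only once the ion pair was well developed. It therefore expected a late structure with the carbon-bromine bond strongly stretched. It also expected the ring constraint to allow a close approach of nitrogen, so the forming bond should be fairly short.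

OrbMol v2 (a neural network potential) supplied both energies and geometries. Barriers count from the reactant-side minimum, as gas-phase free energy (298 K, 1 atm, low modes treated after Grimme), save where noted. For the step as a whole, the calculation shows a 26.6 kcal/mol barrier. The blind forecast of 24.0 kcal/mol for the barrier ended up 2.6 kcal/mol too low. On the energy balance of the two sides, it has a reaction energy of 1.0 kcal/mol, between the path's two minima, the products lying together as an ion pair. The path was traced from a single initial conformer.

How far have the two bonds changed at the saddle point? GFN2-xTB yielded the bond orders, of Wiberg's kind. The transition state has a bond order of 0.34 for N8-C1 in the transition structure and a bond order of 0.53 for C1-Br4.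

Now the lengths, taking the bond to bromine on its own. The reactant has C1-Br4 at 1.95 Å at the path's start, and the computed saddle point shows C1-Br4 measuring 2.52 Å at the saddle point. The guess of 2.55 Å for C1-Br4 proved 0.03 Å too long. On the nitrogen side, the product has N8-C1 of length 1.52 Å at the product end of the path, and the saddle point shows N8-C1 measuring 2.02 Å at the transition state. The forecast of 2.05 Å for N8-C1 was 0.03 Å too long. The potential approximates ωB97M-V/def2-TZVPD. The reaction energy is uphill only because nothing solvates the ions in the gas phase: in a polar solvent such a ring closure runs downhill, to the ammonium salt.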